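`C/[C:3](O)=[C:8](/C)[NH:4][CH:6]=O`

The ring of four reacting atoms at the saddle point is C3, C8, N4 and C6, and the step that passes through it is drawn as `C/[C:3](O)=[C:8](/C)[NH:4][CH:6]=O>>[H]/[N:4]=[C:8](/C)[C:3](C)(O)[CH:6]=O`. A carbon-carbon bond forms, a carbon-nitrogen bond breaks, a carbon-nitrogen single bond becomes a double bond and a carbon-carbon double bond becomes a single bond: this pattern the step shares with the other members of its class, steps that start from one molecule, all from two public data sets, all recomputed at one level. The class takes in which changing bonds share an atom and leaves out all else in a structure; in size the members go up to 10 non-hydrogen atoms.

The starting molecule is an open chain with one carbon-carbon double bond, between C3 and C8. C3 carries a methyl group and a hydroxyl group, which makes this end an enol. C8 carries a methyl group and the nitrogen N4. N4 bears one hydrogen and a formyl group, whose carbon C6 holds a hydrogen and a doubly bonded oxygen, and this end of the chain is a formamide. Counted along the chain, C6 stands three bonds from C3, through N4 and C8. The formyl carbon C6 changes partner in this step: N4-C6 breaks and C3-C6 forms. C3-C8 drops to a single bond and N4-C8 rises to a double bond. The product is an open-chain imine that also holds an aldehyde group. Its C3 now bears four groups: the methyl group, the hydroxyl group, the formyl group and the imine carbon C8. The nitrogen N4 now bears a hydrogen and its double bond to C8.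

One level throughout, B3LYP-D3(BJ)/def2-SVP, geometries and harmonic frequencies included; 298.15 K, an ideal gas at 1 atm; in this class one molecule passes through the saddle point; each barrier is taken from the minimum at the reactant end of the path. A Gibbs free energy of activation adds to the electronic barrier the changes in zero-point energy, thermal enthalpy and, times minus the temperature, entropy. This step's barrier: 69.5 kcal/mol in electronic energy, 67.2 kcal/mol in free energy; the correction is -2.3 kcal/mol. 194 of this class's steps give a median correction of -1.7 kcal/mol; their middle four fifths span -3.4 kcal/mol to -0.6 kcal/mol; the step told here lies inside that range. For a further step of the class: its electronic barrier less 1.7 kcal/mol, margin 1.7 kcal/mol: enough in at least four of five counted steps. What the median correction gives here, 67.8 kcal/mol, misses the computed 67.2 kcal/mol by 0.6 kcal/mol: inside the margin.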